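`CC[C:7]1=[CH:3][CH:5]=[CH:6]C1.C[N:2]=[CH2:4]>>CC[C@:7]12C[C@H:6]([CH:5]=[CH:3]1)[CH2:4][N:2]2C`

`COC(=O)[C:7]1=[CH:3][CH:5]=[CH:6]C1.C[N:2]=[CH2:4]>>COC(=O)[C@:7]12C[C@H:6]([CH:5]=[CH:3]1)[CH2:4][N:2]2C`

Read from left to right, both reactions drawn here are of one class: each is a hetero-Diels-Alder reaction of a diene with a heterodienophile.

The one change between the two structures is the group on C7: the ethyl member carries an ethyl group there, and the methoxycarbonyl member carries a methoxycarbonyl group, an ester joined through its carbonyl carbon. Everything else is shared. Each diene is a cyclopentadiene, a five-membered carbon ring with double bonds C3-C7 and C6-C5, closed between C6 and C7 by an unlabelled methylene. The partner in both members is an imine with the double bond C4-N2, a methyl group on N2 and a methylene end at C4. Two bonds form: C6-C4 and C7-N2. No bond breaks as drawn. C3-C7, C6-C5 and C4-N2 each drop to a single bond, and C5-C3 rises to a double bond. The varied group therefore stands directly on an atom that takes a new bond. Each product is a bridged bicycle with C7 and C6 as bridgeheads, linked three ways: through the ring methylene, through C3 and C5, and through N2 and C4. N2 keeps its methyl group, and C7 keeps the varied group.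

A gap is called only where it is larger than 1.0 kcal/mol; the kind of energy and the medium stay the same throughout: electronic energy, in the gas phase; one set of geometries, from B3LYP-D3(BJ)/def2-SVP, serves both levels; either member's barrier starts from the separated molecules. Each member's transition state is the exo one; the endo paths are not compared here.

At M06-2X/def2-TZVP the calculation gives 25.5 kcal/mol for the ethyl member and 26.7 kcal/mol for the methoxycarbonyl member; the ethyl member's is the lower by 1.2 kcal/mol.

The ethyl member's barrier stands at 25.4 kcal/mol and the methoxycarbonyl member's at 26.6 kcal/mol at ωB97M-V/def2-TZVP: the ethyl member has the lower barrier, by 1.2 kcal/mol.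

With the change of level the ethyl member's barrier moves by -0.1 kcal/mol and the methoxycarbonyl member's by -0.1 kcal/mol: taken as the methoxycarbonyl member's barrier less the ethyl member's, the gap is +1.2 kcal/mol before the change and after, the same to the tenth.

For the 527 pairs counted in this class, which 530 reactions make up, by size, the median move is 0.5 kcal/mol for a barrier and 0.2 kcal/mol for a gap, and eight gaps of ten move by 0.4 kcal/mol or less; of the 379 pairs whose gap is called at M06-2X/def2-TZVP, the order at ωB97M-V/def2-TZVP is the same in 361, the reverse in none and too close to call in 18; this pair is among those counted.

Where a further pair of the class comes in, carry the gap over from M06-2X/def2-TZVP to ωB97M-V/def2-TZVP unchanged and allow 0.4 kcal/mol, which covers eight cases of ten; the barriers themselves move at least twice as far: 0.5 kcal/mol in the median against 0.2 kcal/mol; the 0.4 kcal/mol comes from the spread of the gaps' moves and says nothing of the error of either level.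

Worked on this pair: a move of 0.0 kcal/mol, within the allowance of 0.4 kcal/mol; the order of the two holds, with the ethyl member the lower at M06-2X/def2-TZVP as at ωB97M-V/def2-TZVP.

How often such an estimate holds was counted on some computed cases of the class; for further cases it may hold less often.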